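The drawing `CC(=O)[N-:9][N+:6](C)=[CH2:5].C[C:8](C=O)=[CH2:2]>>CC(=O)[N:9]1[N:6](C)[CH2:5][C@@:8](C)(C=O)[CH2:2]1` places an acetyl group on N9 and a methyl group on N6, next to the unsubstituted methylene end C5; a methyl group and a formyl group sit on C8, next to the unsubstituted methylene end C2. The step drawn here, read from left to right, is a 1,3-dipolar cycloaddition of an azomethine imine to an alkene.

Two molecules stand on the left-hand side. The azomethine imine `[CH2:5]=[N+:6](C)[N-:9]C(C)=O` has a chain of three reacting atoms, N9, N6 and C5, with a formal negative charge on N9, a formal positive charge on N6 and a double bond between N6 and C5. The alkene `[CH2:2]=[C:8](C)C=O` is an aldehyde whose carbon-carbon double bond joins C8 to C2. The right-hand side holds one neutral molecule, `CC(=O)N1C[C@](C)(C=O)CN1C`, with a five-membered ring of two adjacent nitrogens and three carbons.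

Two bonds form. C5-C8 joins the carbon end of the dipole to the alkene carbon that carries the formyl group, and N9-C2 joins the nitrogen end of the dipole, with its acetyl group, to the methylene end of the alkene. C5-N6 drops to a single bond, and C8-C2 drops to a single bond. The formal charges on N9 and N6 are absent from the product. C8 is a stereocentre on the product side, drawn as one configuration.

Geometries, harmonic frequencies and energies are all computed at B3LYP-D3(BJ)/def2-SVP in the gas phase; throughout this class two molecules become one; for both reaction energies the reactant side's energy is taken off the product side's: a difference between the separate, relaxed molecules of the two sides. For this step the calculation gives a reaction energy of -41.7 kcal/mol in electronic energy and of -37.3 kcal/mol with zero-point energy: its correction is +4.4 kcal/mol. Every vibration keeps some energy even at absolute zero, its zero-point energy; where two molecules join, part of their translation and rotation turns into new vibrations, which add to the product side's zero-point energy. Leaving the class aside and counting all 22,029 computed steps in which two molecules become one, none larger than 28 non-hydrogen atoms, the correction has a median of +4.5 kcal/mol, and four in five lie between +3.4 kcal/mol and +5.6 kcal/mol; so a step of no known class is estimated by its electronic reaction energy plus 4.5 kcal/mol, with 1.1 kcal/mol as the margin. That margin comes from the classes counted, most of them cycloadditions, and holds less often outside them. In this one class 238 steps are counted: median correction +4.7 kcal/mol, four fifths of them between +4.3 kcal/mol and +5.1 kcal/mol; this step lies inside that range. For a further step of the class: add 4.7 kcal/mol to its electronic reaction energy to obtain the one with zero-point energy; margin 0.4 kcal/mol, that range's farthest reach from its median; the margins told here describe the correction's spread, not the reaction energy's accuracy. Worked on this step, the rule by the count of molecules gives -37.2 kcal/mol; computed: -37.3 kcal/mol; 0.1 kcal/mol apart, inside the count's margin of 1.1 kcal/mol. By the class's median, -41.7 kcal/mol plus 4.7 kcal/mol, the estimate for this step is -37.0 kcal/mol: a gap of 0.3 kcal/mol to the computed -37.3 kcal/mol, inside the class's margin of 0.4 kcal/mol; of the two the rule by the count of molecules lands nearer.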